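Start with the groups on the reacting atoms, as you see them in `CC(=O)[N-:1]/[N+:8](C)=[N:6]/C.COC(=O)[CH:3]=[CH2:5]>>COC(=O)[C@H:3]1[N:1](C(C)=O)[N:8](C)[N:6](C)[CH2:5]1`. As drawn, from left to right, this step is a 1,3-dipolar cycloaddition of an azimine to an alkene. What does the chain of three nitrogens carry? Its end atom N1 bears an acetyl group and the negative formal charge. The middle atom N8 bears a methyl group and the positive formal charge. The other end atom, N6, bears a methyl group and is joined to N8 by a double bond. And the alkene? C3 bears the methoxycarbonyl group and one hydrogen, C5 is a methylene end, and a double bond joins these two carbons. Which bonds have to change? Two new bonds form: N6-C5 at one end of the chain and N1-C3 at the other. N6-N8 drops to a single bond, and C5-C3 drops to a single bond. At the saddle point the reacting atoms form a ring of five atoms, exo, with the ester carbonyl group s-trans to the C5-C3 double bond. What do you get at the end? You get a saturated five-membered ring of three nitrogens in a row and two carbons, with no formal charge on N1 or N8, and with C3 as a stereocentre, drawn in one definite configuration. One level throughout, B3LYP-D3(BJ)/def2-SVP, geometries and harmonic frequencies included; 298.15 K, ideal gases at 1 atm each; in this class two molecules meet at the saddle point; each barrier is taken from the separated molecules. Three terms lead from the electronic barrier to the free energy of activation: zero-point energy, thermal enthalpy, and minus the temperature times the entropy, each as a change. +15.1 kcal/mol: that is the correction of this step, whose barrier is 3.4 kcal/mol in electronic energy and 18.5 kcal/mol in free energy. +14.1 kcal/mol is the entropy term by itself: where two molecules moved and turned freely, one unit does so at the saddle point, and the rest has become vibration. Four in five of 198 counted steps of the class show a correction from +14.1 kcal/mol to +16.4 kcal/mol, median +15.4 kcal/mol; this step's correction lies inside that range. On a further step of the class add 15.4 kcal/mol to the electronic barrier and keep a margin of 1.3 kcal/mol: that held in at least four of five counted steps. Here: 18.8 kcal/mol by the sum, 18.5 kcal/mol by the calculation: 0.3 kcal/mol apart, inside the margin. On the same geometries the more reliable ωB97M-V/def2-TZVP gives this step an electronic barrier of 11.3 kcal/mol.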